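`[H]/N=[CH:4]/[C:8](=C)[CH:3]=[O:7]`

Four atoms make up the ring in which everything happens: C4, C8, C3 and O7. In the reactant `[H]/N=[CH:4]/[C:8](=C)[CH:3]=[O:7]` three of its four sides are already bonds. C4, the carbon of the imine group, is joined to C8; C8 carries the aldehyde carbon C3 as well as a terminal methylene group; C3 is doubly bonded to O7. The fourth side, between O7 and C4, is open.

The product `[H]/N=[CH:4]/[O:7][CH:3]=[C:8]=C` shows what becomes of these sides. C4-O7 forms, and C8-C4 breaks. The imine carbon thus moves from carbon to oxygen. As drawn, C3-O7 drops to a single bond, and C8-C3 rises to a double bond, so that C8 ends as the middle carbon of an allene.

Several things are open. Where do the atoms stand at the two ends of the stretch in which the bonds change? Which of the two bonds at C4 changes ahead of the other, or do they move as one? Where on the path does the transition state lie, and how high is it?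

Two conventions come before any number. On the bonds, by bond order is meant the Wiberg bond order in the IAO basis, by charge the IAO charge. On the energies, energies are given in electronic energy at B3LYP-D3(BJ)/def2-SVP in the gas phase, unless something else is named, and a barrier is counted from the minimum at the reactant end of the path.

The place to begin is the reactant end, and the thing to look at there is C4: how long is its bond to C8, and what distance separates it from O7 across the ring? In the calculation, at 2% of the stretch of the path in which the bonds change the electronic energy at B3LYP-D3(BJ)/def2-SVP in the gas phase is 24.3 kcal/mol above the minimum at the reactant end of the path, with C4-O7 at 2.53 Å (bond order 0.02), C8-C4 at 1.53 Å (0.95).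

Now the other end of the stretch, with the same two contacts of C4 in view. There, at 99% of that stretch the energy is 43.3 kcal/mol, with C4-O7 at 1.40 Å (bond order 0.94), C8-C4 at 2.60 Å (0.01).

Between these ends lies the question of sequence. C4 has to let go of one neighbour and take up another, and the four-membered ring leaves both possibilities open as drawn. The computed bond orders settle it: along the path C4-O7 lags behind C8-C4. How wide is the gap between them? For the bond that breaks, C8-C4 reaches half of its change at 37% of the stretch of the path in which the bonds change; for the one that forms, C4-O7 reaches half of its change at 69% of that stretch.

Where does the top of the path fall among these marks? According to the computed profile, the transition state comes at 59% of that stretch. Is there any resting place on the way, or a second climb? As the energy profile has it, the path has a single stage.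

What remains is the height of that one summit. Along the path itself the migration of C4 has a barrier in electronic energy above the minimum at the reactant end of the path at B3LYP-D3(BJ)/def2-SVP in the gas phase that comes to 93.6 kcal/mol. A single-point energy on the same geometries yields a barrier in electronic energy above the minimum at the reactant end of the path at ωB97M-V/def2-TZVP//B3LYP-D3(BJ)/def2-SVP in the gas phase that comes to 92.5 kcal/mol.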